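Two bonds have to be made in `Br/[CH:2]=[CH:5]/[CH:4]=[CH2:9].c1cncc(C[CH:1]=[O:8])c1>>Br[C@H:2]1[CH:5]=[CH:4][CH2:9][O:8][C@@H:1]1Cc1cccnc1`: C2-C1 and C9-O8. On the way, C1-O8 drops to a single bond, C2-C5 drops to a single bond, C4-C9 drops to a single bond, and C5-C4 rises to a double bond. The new ring holds six atoms, C1, C2, C5, C4, C9 and O8, with the bromine on C2 and the pyridylmethyl group on C1. The step drawn here, read from left to right, is a hetero-Diels-Alder reaction of a diene with a heterodienophile. At the saddle point the reacting atoms form a ring of six atoms, and the shape is exo.

As a chemist planning a route, I ask one thing of a step like this: how high is the barrier? Anyone handing me that figure owes me two more answers. Which kind of energy is it, and where does the count start?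

The setting, unless another is named: electronic energy, ωB97M-V/def2-TZVP//B3LYP-D3(BJ)/def2-SVP, the gas phase, with a barrier measured from the separated molecules. On that footing the calculation gives a barrier of 23.7 kcal/mol in electronic energy above the separated molecules at ωB97M-V/def2-TZVP//B3LYP-D3(BJ)/def2-SVP in the gas phase. Zero-point energy is the first correction, and with it the saddle point carries a barrier of 26.1 kcal/mol in electronic energy with zero-point energy above the separated molecules at ωB97M-V/def2-TZVP//B3LYP-D3(BJ)/def2-SVP in the gas phase. The enthalpy of activation is the heat taken up at constant pressure in going from the starting molecules to the saddle point. Enthalpy then gives a barrier of 25.0 kcal/mol in enthalpy above the separated molecules at ωB97M-V/def2-TZVP//B3LYP-D3(BJ)/def2-SVP in the gas phase. Free energy comes next, with a barrier of 40.1 kcal/mol in free energy (harmonic, 1 atm) above the separated molecules at ωB97M-V/def2-TZVP//B3LYP-D3(BJ)/def2-SVP in the gas phase. A different handling of the low modes brings a barrier of 40.9 kcal/mol in free energy (low modes after Grimme, 1 atm) above the separated molecules at ωB97M-V/def2-TZVP//B3LYP-D3(BJ)/def2-SVP in the gas phase. The standard state is the last switch. On that same handling the new state gives a barrier of 39.0 kcal/mol in free energy (low modes after Grimme, 1 M) above the separated molecules at ωB97M-V/def2-TZVP//B3LYP-D3(BJ)/def2-SVP in the gas phase. The harmonic treatment with the new state gives a barrier of 38.2 kcal/mol in free energy (harmonic, 1 M) above the separated molecules at ωB97M-V/def2-TZVP//B3LYP-D3(BJ)/def2-SVP in the gas phase.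

Now the starting point. Moving the zero, the calculation finds a barrier of 27.7 kcal/mol in electronic energy above the complex of the two partners at ωB97M-V/def2-TZVP//B3LYP-D3(BJ)/def2-SVP in the gas phase. The same zero carries a barrier of 31.8 kcal/mol in free energy (low modes after Grimme, 1 atm) above the complex of the two partners at ωB97M-V/def2-TZVP//B3LYP-D3(BJ)/def2-SVP in the gas phase. How far apart do the two zeros lie? Counted from the complex of the two partners the barrier in electronic energy at B3LYP-D3(BJ)/def2-SVP in the gas phase is 5.7 kcal/mol higher than counted from the separated molecules. One caution: in a basis of this size each partner borrows the other's basis functions once the two are close, which lowers the complex and the transition state by a few kcal/mol against the separated molecules (basis-set superposition).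

Where does the step lead? The step ends with a reaction energy of -27.2 kcal/mol in electronic energy between the minima at the two ends of the path at ωB97M-V/def2-TZVP//B3LYP-D3(BJ)/def2-SVP in the gas phase. The calculation also returns a reaction energy of -24.9 kcal/mol in electronic energy between the minima at the two ends of the path at B3LYP-D3(BJ)/def2-SVP in the gas phase.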